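`CC(C)Oc1cccc([C:7]2=[CH:9][C:2](=[O:3])[C:6](=[O:4])[O:8]2)c1`

C7 carries a phenyl ring with an isopropoxy group meta to C7, and it also carries the ring oxygen O8, which is joined onward to C6. C6 is a carbonyl carbon bearing O4, and its neighbour C2 is a second carbonyl carbon, bearing O3. The step as drawn: `CC(C)Oc1cccc([C:7]2=[CH:9][C:2](=[O:3])[C:6](=[O:4])[O:8]2)c1>>CC(C)Oc1cccc([C:7]([CH:9]=[C:2]=[O:3])=[O:8])c1.[C-:6]#[O+:4]`. As drawn, from left to right, this step is a loss of carbon monoxide from a furan-2,3-dione to an alpha-oxoketene.

The left side is one molecule: a five-membered ring of C7, C9, C2, C6 and O8, with a double bond between C7 and C9 and one hydrogen on C9. The right side has two molecules. One is an open chain: the substituted phenyl ring on the ketone carbon C7, whose oxygen is O8, then C9 with its hydrogen, then the ketene carbon C2 with O3 at the end. The other is carbon monoxide, made of C6 and O4, drawn with a formal minus on C6 and a formal plus on O4.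

Two bonds break, O8-C6 and C6-C2, and both belong to C6. C6 has three partners on the left, O4, O8 and C2, and only O4 on the right. No pair of atoms that is apart on the left is bonded on the right, and the new bonds of the drawing are new in their order. O8-C7 rises to a double bond. C2-C9 rises to a double bond, and C9-C7 drops to a single bond. C6-O4 rises to a triple bond. C2 ends with two double bonds, one to O3 and one to C9.

Each reaction energy is taken between the separate, relaxed molecules of the two sides; all energies are electronic energies in the gas phase; both levels are run on one set of geometries, from B3LYP-D3(BJ)/def2-SVP. The reaction energy of this step is 20.3 kcal/mol at B3LYP/def2-SVP, 23.5 kcal/mol at B3LYP-D3(BJ)/def2-SVP: a shift of +3.2 kcal/mol. For this class (350 counted steps), the shift has a median of +3.0 kcal/mol, eight of ten from +2.6 kcal/mol to +3.2 kcal/mol; this step, one of those counted, lies at the upper end of that span. With a further step of this class in hand, add 3.0 kcal/mol to its reaction energy at B3LYP/def2-SVP to estimate the one at B3LYP-D3(BJ)/def2-SVP, usually to within 0.4 kcal/mol (how far the span above reaches from its median); that margin is on the change of level alone. Worked on this step, 20.3 kcal/mol plus 3.0 kcal/mol makes 23.3 kcal/mol, where B3LYP-D3(BJ)/def2-SVP gives 23.5 kcal/mol, 0.2 kcal/mol away, inside the margin.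

How often such an estimate holds was counted on some computed cases of the class; for further cases it may hold less often.

B3LYP-D3(BJ)/def2-SVP puts this step's reaction energy too high: on the same geometries ωB97M-V/def2-TZVP gives +15.3 kcal/mol.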